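Let us put the step on the board: `n1n2c(nc(-c3ccccc3OC)c2-c2cccc(c2)-c2ccco2)ccc1-[c:4]1[cH:8]scc1.[CH3:2]>>c1(c(-c2nc3ccc(nn3c2-c2cccc(-c3ccco3)c2)[C:4]2C=CS[C@H:8]2[CH3:2])cccc1)OC`. The substrate has a five-membered ring holding one sulfur atom. In that ring, C8 carries one hydrogen and is bonded to the sulfur and to C4. Next door, C4 carries the fused bicyclic ring system. Further out on that system we see a methoxyphenyl group and a phenyl group bearing a furan ring. The partner is the methyl radical, and its carbon is C2.

The drawing shows an attack of a small carbon radical at a ring carbon of a five-membered aromatic ring. What do we have to change? One new bond forms, C8-C2, and as drawn nothing breaks. C4-C8 becomes single. In the product, C8 carries the methyl group and its hydrogen, and C4 is drawn as the radical carbon, bonded to the bicyclic system.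

That leaves us three questions on the board. How long is the forming bond at the saddle point? What does the ring bond C4-C8 look like there? And what does all this cost us?

We look at the saddle point, which has C8-C2 measuring 2.30 Å in the transition state, with C4-C8 measuring 1.39 Å in the transition structure. Set beside that, the substrate has a C4-C8 length of 1.37 Å at the reactant end of the path. On the other side of the step we find a C4-C8 distance of 1.51 Å in the path's last minimum, with C8-C2 measuring 1.53 Å at the end of the path.

Now we turn to the energies: the scale is gas-phase free energy (Grimme's treatment of low modes, 1 atm and 298 K), from the isolated molecules. The neural network potential OrbMol v2 supplied both geometries and energies. How high is the climb? The computation shows a barrier of 15.4 kcal/mol. And where does the step finish? For the step as a whole, we have a reaction energy that comes to -19.1 kcal/mol between the separate, relaxed molecules of both sides. The path was traced from one initial conformer. The potential approximates ωB97M-V/def2-TZVPD. To agree with DFT on steps of this kind, the energy of the separated reactants was raised by four tenths of a kcal/mol.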